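Exam question: how high is the barrier of the step `[CH2:9]=[CH:1]CN(C(CN1CCCCC1)=O)c1c(C(F)(F)F)cc(OC2CCN(C3CCC3)CC2)c[c:5]1>>C1(CCN(C2CCC2)CC1)Oc1cc(c2[c:5]([CH2:9][CH:1]CN2C(CN2CCCCC2)=O)c1)C(F)(F)F`, and how close do the two reacting carbons stand at its transition state?

In kind, the step is a six-membered ring closure by an aryl radical onto an allyl group.

The structures come first. In the reactant, C5 is an aromatic ring carbon that carries the unpaired electron. Its neighbour in the ring bears the amide nitrogen, and the carbon on the far side of that neighbour bears the trifluoromethyl group. An ether oxygen stands on the ring carbon opposite the nitrogen. The amide nitrogen also carries the allyl group, whose double bond joins C1 to the terminal methylene carbon C9. One methylene carbon links C1 to that nitrogen. The new bond is C9-C5, the one bond drawn as forming. C9-C1 becomes a single bond. Nothing is drawn as breaking. In the product, C1 carries the unpaired electron and the amide nitrogen belongs to the new ring.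

How close are C5 and C9 at the saddle? The optimised structures have a C9-C5 separation of 2.31 Å at the saddle point and a C9-C5 distance of 1.51 Å at the path's product end.

How far has the double bond stretched at that point? The calculation returns C9-C1 measuring 1.32 Å in the path's first minimum, a C9-C1 distance of 1.35 Å at the transition state and a C9-C1 distance of 1.50 Å in the path's last minimum.

Now the energies: gas-phase electronic energy is meant, measured from the minimum on the reactant side. Behind both energies and geometries stands the neural network potential OrbMol v2.

How high is the climb? This step has a barrier of 5.3 kcal/mol. The barrier belongs to one initial conformer.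

And where does the step finish? The answer is a reaction energy of -37.6 kcal/mol, between the path's two minima. The potential approximates ωB97M-V/def2-TZVPD.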